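`C[CH:8]=[N+:7]=[N-:5].COc1cccc(C[C:3]#[CH:4])c1`

Five atoms make up the ring in which the bonds change: C8, N7 and N5 from the diazo compound, C3 and C4 from the alkyne. The step as drawn is `C[CH:8]=[N+:7]=[N-:5].COc1cccc(C[C:3]#[CH:4])c1>>COc1cccc(C[C:3]2=[CH:4][C@H:8](C)[N:7]=[N:5]2)c1`. On the left stands `C[CH:8]=[N+:7]=[N-:5]`, where C8 carries a methyl group and one hydrogen and is joined to N7, and N7 is joined to the terminal N5. N7 bears the formal positive charge and N5 the formal negative charge. Beside it stands `COc1cccc(C[C:3]#[CH:4])c1`, a terminal alkyne: C4 carries one hydrogen, and C3 carries a methylene group that links it to a benzene ring with a methoxy group in the meta position.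

On the right stands `COc1cccc(C[C:3]2=[CH:4][C@H:8](C)[N:7]=[N:5]2)c1`. Its new ring has five members. That ring runs from C3 through C4, C8, N7 and N5 back to C3. Two bonds form: C8-C4 and N5-C3. C8-N7 drops to a single bond. C4-C3 is a triple bond in the alkyne and a double bond in the ring. N7-N5 is drawn as a double bond on both sides. C8 keeps its methyl group and its hydrogen, C4 keeps its hydrogen, and C3 keeps the methylene group.

The step drawn here, read from left to right, is a 1,3-dipolar cycloaddition of a diazo compound to an alkyne.

For the energies, the level is B3LYP-D3(BJ)/def2-SVP in the gas phase, the energies are given in electronic energy and a barrier is counted from the complex of the two partners, unless something else is named. The bond orders are of Wiberg's kind, in the IAO basis.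

The atoms to look at are C8 with C4 and N5 with C3, the pairs that make up the two new bonds. 3% of the way along the stretch of the path in which the bonds change, the electronic energy at B3LYP-D3(BJ)/def2-SVP in the gas phase lies 9.1 kcal/mol above the complex of the two partners; C8-C4 measures 2.57 Å (bond order 0.07), N5-C3 measures 2.63 Å (0.06).

Where on the path does the transition state lie? The transition state is reached at 29% of the stretch of the path in which the bonds change.

How far have the changes in the bonds come at that point? Judged by how far the bond changes have come at the transition state, 25% on average (under 40% early, over 60% late), the transition state is early; the per cent of the stretch says where it lies on the way, which is another measure.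

How high does the transition state stand? The climb comes out as a barrier of 15.2 kcal/mol in electronic energy above the complex of the two partners at B3LYP-D3(BJ)/def2-SVP in the gas phase. Beside it stands a barrier of 17.3 kcal/mol in electronic energy above the complex of the two partners at ωB97M-V/def2-TZVP//B3LYP-D3(BJ)/def2-SVP in the gas phase.

The path has a single stage.

Where do C8-C4 and N5-C3 stand near the close of the stretch? 96% of the way along the stretch of the path in which the bonds change, the electronic energy at B3LYP-D3(BJ)/def2-SVP in the gas phase lies 38.1 kcal/mol below the complex of the two partners; C8-C4 measures 1.53 Å (bond order 1.00), N5-C3 measures 1.60 Å (0.95). At 96% of that stretch the path is not yet at its end: the energy there lies 15.5 kcal/mol above the minimum at the product end of the path. The balance of the step is a reaction energy of -53.6 kcal/mol in electronic energy between the minima at the two ends of the path at B3LYP-D3(BJ)/def2-SVP in the gas phase.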